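`CC(=O)[C:1]1=[CH:8][CH2:2][S:4][CH:7]=[CH:9]1`

The reactant is a six-membered ring with one sulfur atom and five carbon atoms. An acetyl group stands on C1, and C1 carries a double bond to C8 inside the ring. C8 is joined to C2, the saturated ring carbon, a methylene group with S4 as its other ring neighbour. S4 is also bonded to C7, and C7 carries a double bond to C9, which is joined to C1 by a single bond. Three ring bonds separate C1 from S4 in either direction, so the acetyl group stands on the ring atom opposite the sulfur. The reaction as drawn is `CC(=O)[C:1]1=[CH:8][CH2:2][S:4][CH:7]=[CH:9]1>>CC(=O)/[C:1]([CH:8]=[CH2:2])=[CH:9]/[CH:7]=[S:4]`. The step drawn here, read from left to right, is a six-electron ring opening of a 2H-thiopyran, in which the bond from sulfur to the saturated ring carbon breaks, to an open-chain thiocarbonyl compound with a cis middle double bond.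

In the drawing, S4-C2 breaks. S4-C7 rises to a double bond, C2-C8 rises to a double bond, and C1-C9 rises to a double bond. C8-C1 drops to a single bond, and C9-C7 drops to a single bond. On the right-hand side, C8 and C2 make up a vinyl group on C1, the acetyl group is still on C1, and S4 is the sulfur of a thiocarbonyl group at C7.

Energies and bond orders now enter. What follows is electronic energy at B3LYP-D3(BJ)/def2-SVP in the gas phase, with each barrier counted from the minimum at the reactant end of the path, wherever nothing else is named. Bond orders are Wiberg bond orders in the IAO basis. The bond to follow along the path is S4-C2, the one ring bond drawn as broken. The point at 26% of the stretch of the path in which the bonds change has an electronic energy at B3LYP-D3(BJ)/def2-SVP in the gas phase of 17.6 kcal/mol above the minimum at the reactant end of the path, with 2.23 Å for S4-C2 (bond order 0.78). Where along the stretch does S4-C2 reach the middle of its change? S4-C2 is half changed at 46% of the stretch of the path in which the bonds change. Where does the transition state lie? The transition state comes at 67% of that stretch. How high does the path climb there? The calculation gives a barrier that comes to 25.6 kcal/mol in electronic energy above the minimum at the reactant end of the path at B3LYP-D3(BJ)/def2-SVP in the gas phase. Beside it stands a barrier that comes to 33.6 kcal/mol in electronic energy above the minimum at the reactant end of the path at ωB97M-V/def2-TZVP//B3LYP-D3(BJ)/def2-SVP in the gas phase. How far has the bond change come at the transition state? Judged by how far the bond change has come at the transition state, 77% (under 40% early, over 60% late), the transition state is late; the per cent of the stretch says where it lies on the way, which is another measure. The path has a single stage. The atoms to look at next are again S4 and C2. The point at 75% of the stretch of the path in which the bonds change has an electronic energy at B3LYP-D3(BJ)/def2-SVP in the gas phase of 25.5 kcal/mol above the minimum at the reactant end of the path, with 2.72 Å for S4-C2 (bond order 0.22). For the step as a whole, the calculation finds a reaction energy of 23.6 kcal/mol in electronic energy between the minima at the two ends of the path at B3LYP-D3(BJ)/def2-SVP in the gas phase.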